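In `[CH:5]#[CH:1].COc1ccc([S:8][OH:4])cc1>>COc1ccc([S@:8]([CH:1]=[CH2:5])=[O:4])cc1` two bonds have to be made, C5-H4 and C1-S8, and one has to be broken, O4-H4: H4 passes from O4 to C5, and C1 joins S8 in the same step. The reactants are ethyne and a sulfenic acid. In ethyne, C1 and C5 are joined by the triple bond, and each carries one hydrogen of its own, with no other group on either carbon. In the sulfenic acid, S8 is bonded to O4, which holds H4, and to a benzene ring. That ring carries a methoxy group para to the sulfur. The product is a sulfoxide with a new vinyl group on sulfur. C5-C1 becomes a double bond there, with C5 as the methylene end, now bearing H4, and C1 bearing S8 beside its own hydrogen. O4 is drawn with no hydrogen, doubly bonded to S8, and S8 is drawn as a stereocentre of one configuration.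

A card (the numbers of one class's reactions, counted together) of this reaction's class rests on 37 reactions that we have computed ourselves; each is, as drawn, a syn addition of a sulfenic acid to an alkyne over five centres, giving the vinyl sulfoxide; they all pair ethyne with a sulfenic acid, or a terminal alkyne with methanesulfenic acid or another sulfenic acid; in all they have 10 to 16 non-hydrogen atoms. From member to member of the card the group on the triple bond and the group on the sulfur of a sulfenic acid change. Energies are electronic energies at ωB97M-V/def2-TZVP//B3LYP-D3(BJ)/def2-SVP in the gas phase; a barrier counts from the separated molecules. The card's barriers: median 13.1 kcal/mol; eight in ten from 11.6 kcal/mol to 16.1 kcal/mol. For a member left out, the estimate by the others' median lies 1.6 kcal/mol from its calculated barrier on the mean; it comes within two kcal/mol for 73% of the members. This reaction's own estimate, made without it, is 13.1 kcal/mol. The barrier that the calculation finds for this reaction is 12.8 kcal/mol. That lies inside the span of the card's middle eight tenths. The estimate came out 0.3 kcal/mol too high, a miss smaller than the card's mean error of 1.6 kcal/mol. At the saddle point, eight of ten of the card's reactions show C5-H4 at 1.38 Å to 1.49 Å; estimate 1.44 Å, calculation 1.47 Å; eight of ten of the card's reactions show C1-S8 at 2.36 Å to 2.46 Å; estimate 2.40 Å, calculation 2.36 Å; eight of ten of the card's reactions show O4-H4 at 1.13 Å to 1.21 Å; estimate 1.17 Å, calculation 1.15 Å.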